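Here is what I am handed: `C[S@:7]([CH2:5][CH:2]=[CH2:3])=[N:4]S(=O)(=O)c1ccncc1>>C[S:7][N:4](S(=O)(=O)c1ccncc1)[CH2:3][CH:2]=[CH2:5]`. The forecaster pictured N4 as the nucleophilic end of the molecule. It thought N4 would attack C3 at the far end of the allyl group. As drawn, from left to right, this step is a [2,3] rearrangement of an allyl sulfilimine to an N-allyl sulfenamide.

I read the drawing myself before going on. S7 carries a methyl group, the allyl chain through C5 and a double bond to N4. N4 carries the sulfonyl group, and that group bears a pyridine ring. In the product, sulfur keeps its methyl group and stays on nitrogen through a single bond. C3-N4 forms. C5-S7 breaks. Those two changes are the core of the step, so I follow the forecaster's argument about them.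

The forecaster reasoned that the sulfonyl group on N4 would pull electron density away from nitrogen. It thought this would stabilise the reactant and make the nitrogen lone pair a weaker nucleophile. The attack on C3 should then be more demanding than for an unsubstituted sulfilimine. The forecaster argued that the other end should pull the opposite way. It reasoned that the allyl group should depart easily from a weak carbon-sulfur bond. The forecaster judged that the product would lie clearly below the sulfilimine in energy. From this the forecaster inferred a transition state on the reactant side. The forecaster concluded that this transition state would be early. C3-N4 should still be long at that point. C5-S7 should be only modestly stretched from its normal length. The forecaster judged the barrier by balancing the weak allyl-sulfur bond against the deactivated nitrogen.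

Now the calculation, one item at a time. I begin with the bond that must break. The optimised reactant has C5-S7 at 1.87 Å at the reactant end of the path. The saddle point of the calculation has C5-S7 at 2.39 Å at the transition state. The forecast of 2.35 Å for C5-S7 turned out 0.04 Å too short, which counts as a hit.

Now the bond that forms. I take its final value and then its value on the way. The product ends with C3-N4 at 1.47 Å at the product end of the path. On the way there, the computed structure has C3-N4 at 2.37 Å at the transition state. The forecast of 2.25 Å for C3-N4 turned out 0.12 Å too short, which counts as a hit.

Distances are settled. I need a second measure now. By bond order is meant the Wiberg bond order in the IAO basis, by charge the IAO charge, at B3LYP-D3(BJ)/def2-SVP. For the two bonds that form and break, I write down a bond order of 0.25 for C3-N4 at the transition state and a bond order of 0.41 for C5-S7. C3-N4 has made 25% of its change in bond order. C5-S7 has made 51% of its change in bond order. On average the two forming and breaking bonds stand at 38% of their change in bond order. I pair that with a synchronicity of 0.66 at the transition state. The blind forecast that the transition state would be early holds: the saddle point is early. At the transition state, C3-N4 is less advanced than C5-S7. Along the path C5-S7 changes before C3-N4. The path runs in one stage.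

The allyl unit has to shift its double bond as well. In the drawing, C3-C2 drops to a single bond. C2-C5 rises to a double bond. Inside that unit I read a bond order of 1.40 for C2-C5 at the transition state and a bond order of 1.57 for C3-C2.

Charges come next, atom by atom, each beside its own starting value. Sulfur has a charge of 0.88 e on S7 at the reactant end of the path, then a charge of 0.59 e on S7 at the transition state. Nitrogen has a charge of -0.96 e on N4 at the reactant end of the path, then a charge of -0.83 e on N4 at the transition state. The carbon leaving sulfur has a charge of -0.37 e on C5 at the reactant end of the path, then a charge of -0.27 e on C5 at the transition state. The carbon meeting nitrogen has a charge of -0.26 e on C3 at the reactant end of the path, then a charge of -0.20 e on C3 at the transition state.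

That leaves the energy of the step. Energies are given in electronic energy at ωB97M-V/def2-TZVP//B3LYP-D3(BJ)/def2-SVP in the gas phase and a barrier is counted from the reactant at its lowest located minimum, unless something else is named. Between the two ends, the calculation arrives at a -17.8 kcal/mol reaction energy at ωB97M-V/def2-TZVP//B3LYP-D3(BJ)/def2-SVP in the gas phase, in electronic energy, between the reactant and the product, each at its lowest located minimum. The climb comes out as a 22.5 kcal/mol barrier at ωB97M-V/def2-TZVP//B3LYP-D3(BJ)/def2-SVP in the gas phase, in electronic energy, above the reactant at its lowest located minimum. The blind forecast of 19.0 kcal/mol for the barrier in electronic energy above the reactant at its lowest located minimum at ωB97M-V/def2-TZVP//B3LYP-D3(BJ)/def2-SVP in the gas phase turned out 3.5 kcal/mol too low.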